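Let us begin with what the forecaster could see, and what not. It had the two drawn molecules, the product, the list of bonds that change, and the method that was going to be used. It had no energy, no length, no charge from the calculation. We put the same things on the board: `C[C:8](=[O:3])[CH:2]=[C:6]=[O:4].C/[N:7]=[CH:9]/c1ccc(Cl)cc1>>C[C:8]1=[CH:2][C:6](=[O:4])[N:7](C)[C@@H:9](c2ccc(Cl)cc2)[O:3]1`. To fix the names, partner A is `C[C:8](=[O:3])[CH:2]=[C:6]=[O:4]`, which bears C2, O3, O4, C6 and C8, and partner B is `C/[N:7]=[CH:9]/c1ccc(Cl)cc1`, which bears N7 and C9. In the drawn structures O3, C8, C2 and C6 form a chain of four atoms in one molecule, and N7 and C9 are the two ends of a double bond in the other. The product is a six-membered ring. To close it, O3-C9 forms and C6-N7 forms. C8-C2 rises to a double bond, and O3-C8, C2-C6 and C9-N7 each drop to a single bond.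

Now the reasoning from the structures alone. The forecaster reasoned that C6, standing between two cumulated double bonds, would be the strongest electrophile in the system. It thought that the lone pair on N7 would be a good and exposed donor. The attack of N7 on C6 was therefore expected to be the dominant event on the way up. The forecaster judged O3 to be a weak nucleophile, and it reasoned that C9 would turn electrophilic only as N7 takes on positive charge. The oxygen-carbon contact should then still be long at the saddle point, with the carbon-nitrogen contact expected to be the closer of the two. The forecaster argued that neither molecule would have to twist out of planarity, so the barrier should stay under those of carbocyclic cycloadditions. With one new bond developed and the geometry expected to differ only slightly from the reactants, the forecaster concluded that the transition state would come early.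

We turn to the optimised saddle point and ask how close the reacting atoms have come. On the nitrogen side it has a C6-N7 distance of 2.31 Å at the transition state, against a C6-N7 distance of 1.39 Å at the product end of the path. On this length, the blind forecast of 1.95 Å for C6-N7 at the transition state is 0.36 Å shorter than the calculated value. The oxygen side comes next on the board, where we find an O3-C9 distance of 3.01 Å, set beside an O3-C9 distance of 1.43 Å at the product end of the path. The blind forecast of 2.60 Å for O3-C9 at the transition state is 0.41 Å shorter than the calculated value.

How far has the bonding itself moved? A word on definitions here: the charges are IAO charges and the bond orders are of Wiberg's kind, in the IAO basis, at B3LYP-D3(BJ)/def2-SVP. In these terms, the bond order of O3-C9 at the transition state, 0.00, is smaller than that of C6-N7, 0.18. Counted as progress, on average the two forming bonds stand at 8% of their change in bond order at the transition state. Charge moves between the molecules as well: partner B has given up 0.15 e of charge at the transition state. For the place of the saddle point on the path, the blind forecast that the transition state would be early holds: the transition state is early.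

What is left is the height. Our convention for energies: the level is ωB97M-V/def2-TZVP//B3LYP-D3(BJ)/def2-SVP in the gas phase and the energies are given in electronic energy, unless something else is named; a barrier is counted from the separated molecules. The ring closure as a whole shows a reaction energy in electronic energy between the separate, relaxed molecules of the two sides at ωB97M-V/def2-TZVP//B3LYP-D3(BJ)/def2-SVP in the gas phase that comes to -35.7 kcal/mol. At the level of the geometry we can split the climb into its parts: the 8.4 kcal/mol of electronic energy to distort partner A, the 1.9 kcal/mol of electronic energy to distort partner B and the electronic interaction energy of -14.8 kcal/mol between them add up to the barrier of -4.5 kcal/mol in electronic energy above the separated molecules at B3LYP-D3(BJ)/def2-SVP in the gas phase. With the energies refined on that geometry, we write down a barrier in electronic energy above the separated molecules at ωB97M-V/def2-TZVP//B3LYP-D3(BJ)/def2-SVP in the gas phase that comes to 0.6 kcal/mol. Set against this number, the blind forecast of 9.0 kcal/mol for the barrier in electronic energy above the separated molecules at ωB97M-V/def2-TZVP//B3LYP-D3(BJ)/def2-SVP in the gas phase lies 8.4 kcal/mol over the calculated value.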